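`C[SiH:7](C)[CH2:3]/[CH:2]=[CH:5]/c1cccc([N+](=O)[O-])c1>>C[SiH:7](C)[C@H:5](c1cccc([N+](=O)[O-])c1)[CH:2]=[CH2:3]`

`CC(C)(C)/[CH:5]=[CH:2]/[CH2:3][SiH:7](C)C>>CC(C)(C)[C@H:5]([SiH:7](C)C)[CH:2]=[CH2:3]`

One class holds both reactions shown: taken from left to right as drawn, either one is a 1,3-silyl shift of an allylsilane.

One change separates the two structures: the 3-nitrophenyl member has a 3-nitrophenyl ring on C5, and the tert-butyl member has a tert-butyl group there. The drawing is otherwise the same, so I describe both at once. Left-hand side: a single molecule, with a dimethylsilyl group attached through Si7 to the methylene carbon C3. C3 is joined to C2, and C2 is double-bonded to C5, with the alkene drawn trans. Right-hand side: a single molecule again, an isomer of the left one. Si7 now sits on C5, which is drawn as a stereocentre, and C2 and C3 make up a terminal alkene.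

Bond changes: Si7-C5 forms and Si7-C3 breaks. C2-C5 drops to a single bond, and C3-C2 rises to a double bond.

Where the changed group sits: directly on C5, an atom whose bonds change, on both sides. On the left, C5 is an alkene carbon, three bonds from Si7 along the chain through C2 and C3. On the right, the group and Si7 share C5, and the group is two bonds from Si7. In the 3-nitrophenyl member, the nitro group is further off, at the meta position of the ring relative to the ring carbon bonded to C5. In the tert-butyl member, the quaternary carbon is the atom bonded to C5, and its three methyls are one bond further out.

The four reaction energies are computed at B3LYP-D3(BJ)/def2-SVP for the gas phase; structures are not part of the comparison: reactants and products are those of B3LYP-D3(BJ)/def2-SVP, and so are the harmonic frequencies; for both members the reaction energy is taken between the reactant and the product, each at its lowest located minimum, right-hand side less left-hand side; two reaction energies within 1.0 kcal/mol of each other are too close to call; otherwise the more negative one is named as the lower; zero-point correction means adding, for each molecule, the energy that its harmonic vibrations keep at absolute zero.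

In electronic energy, 5.5 kcal/mol is computed as the reaction energy of the 3-nitrophenyl member, 4.2 kcal/mol as that of the tert-butyl member: the tert-butyl member is lower in reaction energy by 1.3 kcal/mol.

Taken in the zero-point-corrected energy, the reaction energy is 5.4 kcal/mol in the 3-nitrophenyl member's case and 4.5 kcal/mol in the tert-butyl member's; neither is named as the lower, since 0.9 kcal/mol is too close to call.

The difference, the tert-butyl member's reaction energy less the 3-nitrophenyl member's, is what a formal exchange would cost or give: the tert-butyl member's reaction forwards together with the 3-nitrophenyl member's backwards.

As the kind of energy changes, the 3-nitrophenyl member's reaction energy shifts by -0.1 kcal/mol, the tert-butyl member's by +0.3 kcal/mol; the difference was -1.3 kcal/mol and becomes -0.9 kcal/mol: a change of 0.4 kcal/mol.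

Within the class (241 counted pairs from 183 reactions), the median shift of a reaction energy is 0.2 kcal/mol in size, the median change of a difference 0.2 kcal/mol; eight in ten differences change by 0.3 kcal/mol or less; 133 pairs can be ranked in electronic energy, and in the zero-point-corrected energy the ranking is unchanged in 120, reversed in none and lost, as too close, in 13; this pair was itself counted.

For one more pair from the class, the difference in electronic energy is kept as the estimate in the zero-point-corrected energy, with 0.3 kcal/mol either way covering eight cases out of ten; the lower member stays the lower in 120 of 133 pairs that can be ranked; here the difference is no steadier than a single reaction energy, whose median shift is 0.2 kcal/mol against 0.2 kcal/mol; the accuracy of the harmonic treatment is not what these counts test.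

This pair's own difference changes by 0.4 kcal/mol between the two settings, outside the rule's 0.3 kcal/mol; in electronic energy the lower reaction energy belongs to the tert-butyl member; in the zero-point-corrected energy the call is too close.

How often such an estimate holds was counted on some computed cases of the class; for further cases it may hold less often.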